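`CC(C)(c1ccc(Cl)cc1)[C:7]#[CH:4].Cl[B:2](Cl)[Cl:5]`

What has to happen to the bonds C4-B2, C7-Cl5 and B2-Cl5 in the step `CC(C)(c1ccc(Cl)cc1)[C:7]#[CH:4].Cl[B:2](Cl)[Cl:5]>>CC(C)(c1ccc(Cl)cc1)/[C:7](=[CH:4]/[B:2](Cl)Cl)[Cl:5]`, and what stands at the reacting atoms? The step drawn here, read from left to right, is a haloboration of an alkyne, boron and the halogen adding to one side over four centres. C4-B2 forms, C7-Cl5 forms and B2-Cl5 breaks, with the chlorine atom Cl5 passing from boron to carbon. The alkyne `[CH:4]#[C:7]C(C)(C)c1ccc(Cl)cc1` is terminal: C4 is the alkyne end that bears a hydrogen atom, and C7 is the inner alkyne carbon. C7 is also bonded to a carbon that carries two methyl groups and a para-chlorophenyl ring. The other reactant, `Cl[B:2](Cl)[Cl:5]`, is boron trichloride: B2 carries three chlorine atoms, and Cl5 is one of them. C4-C7 is a triple bond in the alkyne and a double bond in the product `CC(C)(/[C:7]([Cl:5])=[CH:4]/[B:2](Cl)Cl)c1ccc(Cl)cc1`. In that product, C4 bears B2 and its hydrogen atom, while C7 bears Cl5 and the carbon with the two methyl groups. B2 is bonded to C4 and to two chlorine atoms. The double bond is drawn with B2 and Cl5 cis to each other, and the hydrogen atom on C4 stands cis to the carbon with the methyl groups. A barrier is counted from the separated molecules; the level is B3LYP-D3(BJ)/def2-SVP throughout, and the kind of energy is electronic; every structure stays as optimised in the gas phase; a solvent model changes the energy alone. From the gas phase to a conductor-like polarizable continuum model of toluene this step's barrier goes from 5.1 kcal/mol to 2.3 kcal/mol; that makes a shift of -2.8 kcal/mol. In the class as counted, 87 steps, the barrier shifts by a median of -1.9 kcal/mol, in eight of ten steps by -3.0 kcal/mol to -0.9 kcal/mol; this step is one of the counted; it lies within that span. If a further step of this class is in question, take 1.9 kcal/mol off the value in the gas phase, and the result estimates that step's barrier in the conductor-like model of toluene; that estimate has a margin of 1.1 kcal/mol, the span's greatest distance from the median; the margin tells how well the one medium's barrier can stand in for the other's, nothing on the continuum model's accuracy; the margin of this class is larger than half of its median shift (1.1 kcal/mol against 1.9 kcal/mol): in eight of ten counted steps the barrier shifts the same way, by -3.0 kcal/mol at one end and -0.9 kcal/mol at the other, so the class gives the direction and not the size. Worked through for this step, 5.1 kcal/mol less 1.9 kcal/mol equals 3.2 kcal/mol; in the conductor-like model of toluene the calculation finds 2.3 kcal/mol; the two lie 0.9 kcal/mol apart, inside the margin; the barrier in the gas phase, left as it is, lies 2.8 kcal/mol from the value computed in the conductor-like model of toluene.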